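For the reaction `CO[B:1](OC)[CH2:6]/[CH:9]=[CH:4]\C.C[CH:2]=[O:8]>>CO[B:1](OC)[O:8][C@@H:2](C)[C@@H:4](C)[CH:9]=[CH2:6]`, how far along its path does the saddle point lie, and where does that place this step among its like?

The groups at the reacting atoms can be read off the structures. In the allylic boron compound `CO[B:1](OC)[CH2:6]/[CH:9]=[CH:4]\C`, B1 carries two methoxy groups and is joined to the methylene carbon C6. C6 is bonded to C9, a carbon bearing one hydrogen, and C9 is joined by a double bond to C4. C4 bears one hydrogen and a methyl group, and the double bond is drawn cis, with C6 and that methyl group on the same side. In the aldehyde `C[CH:2]=[O:8]`, which is acetaldehyde, the carbonyl carbon C2 bears one hydrogen and a methyl group, and its double bond runs to O8. As drawn, boron has three neighbours in the reactant: two oxygen atoms and C6. O8 has one neighbour, C2.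

As drawn, from left to right, this step is an allylboration of an aldehyde.

Two bonds form in this step. C4-C2 forms, joining the methyl-bearing alkene carbon to the carbonyl carbon. B1-O8 forms, joining boron to the carbonyl oxygen. One bond breaks: C6-B1, which parts boron from its methylene carbon. Three further bonds change their order as drawn. C9-C6 rises to a double bond, C4-C9 drops to a single bond, and O8-C2 drops to a single bond.

In the product `CO[B:1](OC)[O:8][C@@H:2](C)[C@@H:4](C)[CH:9]=[CH2:6]`, B1 still carries its two methoxy groups and now carries O8 as well. O8 is bonded to C2, which bears a methyl group, one hydrogen and C4. C4 bears a methyl group, one hydrogen and C9. C9 and C6 make up a terminal alkene, with C6 as its methylene end. C2 and C4 are both stereocentres, each drawn with a defined configuration. At the saddle point the reacting atoms B1, O8, C2, C4, C9 and C6 form a ring of six atoms, in a chair.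

Counted from the complex of the two partners, the energies are electronic, at B3LYP-D3(BJ)/def2-SVP in the gas phase; how far a bond has come is measured by the share made of its change in Wiberg bond order from end to end of the path. This step's barrier is 9.3 kcal/mol and its reaction energy -34.1 kcal/mol. At the saddle point C4-C2 measures 2.29 Å (bond order 0.30), B1-O8 measures 1.57 Å (bond order 0.67) and C6-B1 measures 1.73 Å (bond order 0.69). On the mean the three forming and breaking bonds have come 39% of their way at the saddle point; the 67 steps of its class computed alike show a median of 38%, eight of ten between 29% and 45%: this step lies inside that span. Up to a reaction energy of -36.4 kcal/mol, their median, these steps make up the more downhill half, with saddle points at a median of 34%; the other half at 43%: in this class the bonds have come less far at the saddle points of the more downhill steps; this step is of the less downhill half. Three classes computed alike, in the order of their median reaction energies, each with that median and with the median of how far the bonds have come at its saddle points: this step's class, 67 steps: -36.4 kcal/mol, 38%; a [3,3]-sigmatropic rearrangement of an allylic cyanate or thiocyanate to an isocyanate or isothiocyanate, 162 steps: -29.8 kcal/mol, 38%; an electrocyclic ring opening of a cyclobutene, 210 steps: -9.5 kcal/mol, 45%. On a next step of this step's class allow for 9 points to either side of the class's median: eight of ten or more of its steps lie within that; less far the more downhill that next step is.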